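Start with what sits on the reacting atoms. In `Fc1c(F)c(F)c(/[CH:1]=[S+:6]/[O-:8])c(F)c1F` the carbon C1 carries a pentafluorophenyl ring and a hydrogen, and it is double-bonded to S6, which holds O8 with a formal negative charge. In `CS[CH:5]=[CH2:3]` the carbon C5 carries a methylthio group, and C3 is a bare methylene end. The step as drawn is `Fc1c(F)c(F)c(/[CH:1]=[S+:6]/[O-:8])c(F)c1F.CS[CH:5]=[CH2:3]>>CS[C@H:5]1[C@H:1](c2c(F)c(F)c(F)c(F)c2F)[S:6][O:8][CH2:3]1`. Two bonds form, C1-C5 and O8-C3, and the ring that closes holds five atoms: C1, C5, C3, O8 and S6. The second member starts from `Fc1cc(F)cc(/[CH:1]=[S+:6]/[O-:8])c1`, with a 3,5-difluorophenyl ring on C1 in place of the pentafluorophenyl ring. The one change stands directly on an atom that gains a bond, and the alkene is the same in both.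

The forecaster reasoned that electron density would flow from the alkene into the carbon-sulfur-oxygen unit. It reasoned that any group making that unit a better acceptor should lower the barrier. The forecaster expected five fluorines to pull density out of C1 much harder than the two meta fluorines. It thought this would make bond formation at C1 easier. The forecaster expected the ortho fluorines to cost something near C1 and expected that cost to stay under the electronic gain. The forecaster concluded that the pentafluorophenyl member would have the lower barrier, and it guessed a size for the gap.

Throughout, barriers are counted from the separated molecules; unless something else is named they are given in electronic energy, in the gas phase, at ωB97M-V/def2-TZVP//B3LYP-D3(BJ)/def2-SVP. Each member's transition state is the exo one; the endo paths are not compared here. The blind forecast that the pentafluorophenyl member would have the lower barrier does not hold: the barrier in electronic energy above the separated molecules at ωB97M-V/def2-TZVP//B3LYP-D3(BJ)/def2-SVP in the gas phase for the pentafluorophenyl member, 22.6 kcal/mol, is higher than that for the 3,5-difluorophenyl member, 21.3 kcal/mol. Now the size of the gap: the blind forecast of 2.0 kcal/mol for the gap by which the pentafluorophenyl member would lie below the other, both barriers taken in electronic energy above the separated molecules at ωB97M-V/def2-TZVP//B3LYP-D3(BJ)/def2-SVP in the gas phase, came out 3.3 kcal/mol too large. In the calculation, the barrier in electronic energy above the separated molecules at ωB97M-V/def2-TZVP//B3LYP-D3(BJ)/def2-SVP in the gas phase of the 3,5-difluorophenyl member lies 1.3 kcal/mol below that of the pentafluorophenyl member.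

Both aryl rings stand on C1. The next bond to ask about is C1-C5. Bond orders are Wiberg bond orders in the IAO basis and charges are IAO charges, at B3LYP-D3(BJ)/def2-SVP. At the saddle points, C1-C5 at the transition state of the 3,5-difluorophenyl member, 2.32 Å, is longer than that bond at the transition state of the pentafluorophenyl member, 2.28 Å. The other forming bond and the reacting atoms come next: the two members are about the same in the O8-C3 distance, the charge on C1, the charge on O8, the charge on C5 and the charge on C3, all at the transition state. For the place of the saddle point along the path, the transition state is early in both members.

The step ends in the ring `CS[C@@H]1COS[C@H]1c1c(F)c(F)c(F)c(F)c1F` and in its counterpart `CS[C@H]1COS[C@@H]1c1cc(F)cc(F)c1`. For these two products, the reaction energy in electronic energy between the separate, relaxed molecules of the two sides at ωB97M-V/def2-TZVP//B3LYP-D3(BJ)/def2-SVP in the gas phase for the pentafluorophenyl member, -32.9 kcal/mol, and that for the 3,5-difluorophenyl member, -32.9 kcal/mol, are about the same. Going back to the method that made the geometries, the barrier in electronic energy above the separated molecules at B3LYP-D3(BJ)/def2-SVP in the gas phase for the pentafluorophenyl member, 11.0 kcal/mol, is higher than that for the 3,5-difluorophenyl member, 9.0 kcal/mol.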